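`F[B-:3](F)([CH2:4][CH:9]=[CH2:1])[N+:6](C1CCC1)=[CH2:5]`

In the reactant, boron B3 carries two fluorine atoms and a formal negative charge, and it is bonded to C4, the methylene end of a three-carbon chain whose other two carbons, C9 and C1, are joined by a double bond. Its neighbour N6 carries the formal positive charge, a cyclobutyl group and a double bond to the methylene carbon C5. The reaction as drawn is `F[B-:3](F)([CH2:4][CH:9]=[CH2:1])[N+:6](C1CCC1)=[CH2:5]>>F[B:3](F)[N:6](C1CCC1)[CH2:5][CH2:1][CH:9]=[CH2:4]`. The step drawn here, read from left to right, is a transfer of the allyl group from boron to the imine carbon within the adduct of an allylborane with an imine, over a ring of six, giving an aminoborane.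

Reading the two sides against each other, C1-C5 forms and C4-B3 breaks. In the same step C9-C4 rises to a double bond, while C1-C9 and N6-C5 each drop to a single bond. At the saddle point the reacting atoms C1, C9, C4, B3, N6 and C5 form a ring of six atoms, in a boat shape.

Two questions are open. How high is the barrier to this transfer, and how far does that number differ from level to level? The level is B3LYP-D3(BJ)/def2-SVP in the gas phase, the energies are given in electronic energy and a barrier is counted from the reactant at its lowest located minimum, unless something else is named. The saddle point and the minima on both sides were optimised at B3LYP-D3(BJ)/def2-SVP, and every other level here is a single point on those structures.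

The shifts come first, beginning with B3LYP-D3(BJ)/6-31G(d). From B3LYP-D3(BJ)/def2-SVP to B3LYP-D3(BJ)/6-31G(d)//B3LYP-D3(BJ)/def2-SVP the barrier, counted from the reactant at its lowest located minimum, moves by 0.3 kcal/mol: the two values count as about the same; both barriers are in electronic energy in the gas phase. Next comes M06-2X/6-311+G(d,p). From B3LYP-D3(BJ)/def2-SVP to M06-2X/6-311+G(d,p)//B3LYP-D3(BJ)/def2-SVP the barrier, counted from the reactant at its lowest located minimum, rises by 3.5 kcal/mol; both barriers are in electronic energy in the gas phase.

Now the barriers themselves, beginning at the level of the optimisation. The saddle point of this transfer lies at a barrier that comes to 13.7 kcal/mol in electronic energy above the reactant at its lowest located minimum at B3LYP-D3(BJ)/def2-SVP in the gas phase. The first single point yields a barrier that comes to 13.4 kcal/mol in electronic energy above the reactant at its lowest located minimum at B3LYP-D3(BJ)/6-31G(d)//B3LYP-D3(BJ)/def2-SVP in the gas phase. The second single point yields a barrier that comes to 17.2 kcal/mol in electronic energy above the reactant at its lowest located minimum at M06-2X/6-311+G(d,p)//B3LYP-D3(BJ)/def2-SVP in the gas phase.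

What remains is the product, `[CH2:4]=[CH:9][CH2:1][CH2:5][N:6]([B:3](F)F)C1CCC1`, in which B3 keeps its two fluorine atoms and N6 its cyclobutyl group. How does the step as a whole come out at each level? For the optimised structures the calculation arrives at a reaction energy that comes to -22.3 kcal/mol in electronic energy between the reactant and the product, each at its lowest located minimum at B3LYP-D3(BJ)/def2-SVP in the gas phase. The first single point gives a reaction energy that comes to -22.9 kcal/mol in electronic energy between the reactant and the product, each at its lowest located minimum at B3LYP-D3(BJ)/6-31G(d)//B3LYP-D3(BJ)/def2-SVP in the gas phase. The second single point gives a reaction energy that comes to -21.4 kcal/mol in electronic energy between the reactant and the product, each at its lowest located minimum at M06-2X/6-311+G(d,p)//B3LYP-D3(BJ)/def2-SVP in the gas phase.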